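What would you think on seeing `C[C:3](=O)[CH:6]=[C:4]=[O:8]` drawn next to `C[C:3](=O)[O:8][C:4]#[CH:6]`? The forecaster thought at once of an acetyl group that shifts from one terminus of the ketene unit to the other. You can read the bookkeeping off the drawings yourself. C3-C6 breaks and C3-O8 forms. The reacting atoms C3, C6, C4 and O8 make up a ring of four atoms at the transition state.

How high should the barrier be? The forecaster reasoned that the product would be much poorer in energy terms than the reactant, since it would give up a strong cumulated carbonyl group and its conjugation with the acetyl group. It reasoned that the backbone from C6 over C4 to O8 would want to stay linear and would have to bend for C3 to bridge both termini, at a cost in energy. The forecaster thought that an empty acceptor orbital on C3 could take up a lone pair of O8 and so should ease the shift somewhat, but it judged that lone pair to be a poor donor. From these reasons the forecaster concluded that the barrier should be high.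

And the look of the transition state? The forecaster argued that so costly a reaction should have a late transition state. It expected C3-C6 to be largely broken there and the contact C3-O8 to be fairly well developed. The forecaster thought that the small ring would keep both distances from growing very long.

Bond orders (Wiberg, IAO basis) and IAO charges are ours, at B3LYP-D3(BJ)/def2-SVP on the geometries of the RGD1 data set. The saddle point and the energies are that set's own: electronic energies at B3LYP-D3/TZVP in the gas phase, each side as the set optimised it. The set assigned the saddle point to this reaction with a trained classifier, and it reports no path followed from it at a DFT level.

Take the geometry before the energies. The optimised saddle point has a C3-O8 distance of 2.03 Å at the transition state. On this new contact, the forecast of 1.80 Å for C3-O8 is 0.23 Å shorter than the calculated value. What about the bond that breaks? In the same structure you find a C3-C6 distance of 2.48 Å. The forecast of 2.05 Å for C3-C6 is 0.43 Å shorter than the calculated value.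

How far has each bond come? The bond orders tell you: C3-O8 has made 22% of its change in bond order, and C3-C6 has made 86% of its change in bond order. Put the two side by side: on average the two forming and breaking bonds stand at 54% of their change in bond order. As to where the saddle point stands between the two sides, the blind forecast that the transition state would be late does not hold: the transition state is central.

Now the energies. Between reactant and product the calculation finds a 36.5 kcal/mol reaction energy. For the way back there is a 36.2 kcal/mol reverse barrier above the product. In the forward direction you meet a barrier above the reactant that comes to 72.6 kcal/mol. For this height, the blind forecast of 68.0 kcal/mol for the barrier lies 4.6 kcal/mol under the calculated value.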